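What kind of step is `[H]/N=[C:5](N)\[CH:1]=[N:7]\[H]>>[H]/N=[C:5](N)\[NH+:7]=[C-:1]\[H]`? The forecaster reasoned that it was a shift across the imine double bond. The forecaster pictured the amidine carbon C5 walking from C1 to the neighbouring N7. At the top of the climb C5 should be partly bonded to both atoms in a bridged arrangement.

What would the far side of that shift cost? As drawn, N7 in the product carries a positive charge and a hydrogen, and C1 carries a negative charge and one hydrogen. The forecaster judged that carbon to be poorly stabilized, with only the cationic nitrogen beside it. The forecaster argued that the amidine nitrogens could not reach the negative charge. The product should therefore lie far above the reactant.

Where on the path should the transition state stand? A step so strongly uphill should have a late transition state that resembles the product. The forecaster expected C5-N7 to be nearly formed and C5-C1 to be substantially broken, with C5 closer to nitrogen than to carbon. The forecaster reasoned that a nearly formed carbon-nitrogen bond should still be somewhat longer than a single bond, and that the breaking bond should be stretched well past its starting length.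

How high should the climb be? The barrier would have to exceed the gap to the product and also pay for the bridged ring.

Now the calculation. What follows is electronic energy at ωB97M-V/def2-TZVP on geometries from B3LYP-D3(BJ)/def2-SVP in the gas phase wherever nothing else is named, with each barrier counted from the minimum at the reactant end of the path. The two ends of the step are separated by a reaction energy of 36.7 kcal/mol in electronic energy between the minima at the two ends of the path at ωB97M-V/def2-TZVP//B3LYP-D3(BJ)/def2-SVP in the gas phase. The climb itself comes out as an 82.9 kcal/mol barrier in electronic energy above the minimum at the reactant end of the path at ωB97M-V/def2-TZVP//B3LYP-D3(BJ)/def2-SVP in the gas phase. The blind forecast of 58.0 kcal/mol for the barrier in electronic energy above the minimum at the reactant end of the path at ωB97M-V/def2-TZVP//B3LYP-D3(BJ)/def2-SVP in the gas phase lies 24.9 kcal/mol under the calculated value.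

What does the top of the climb look like? The optimised structure has a single imaginary frequency of 443i cm-1. The product end has C5-N7 measuring 1.46 Å at the product end of the path, and the transition state has C5-N7 measuring 1.52 Å at the transition state. The forecast of 1.60 Å for C5-N7 is 0.08 Å longer than the calculated value and counts as a hit. The reactant end has C5-C1 measuring 1.50 Å at the reactant end of the path, and the transition state has C5-C1 measuring 1.67 Å at the transition state. The forecast of 1.95 Å for C5-C1 is 0.28 Å longer than the calculated value.

Which bond carries the motion over the top? Of the stretching of the two forming and breaking bonds in the imaginary mode, C5-C1 makes up 84%.

In what order do the two bonds change? By bond order is meant the Wiberg bond order in the IAO basis, by charge the IAO charge, at B3LYP-D3(BJ)/def2-SVP. Along the path the bonds change in one stage, and along the path C5-N7 changes before C5-C1.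

How far have the two bonds come at the top? The transition state carries a bond order of 0.75 for C5-N7 at the transition state and a bond order of 0.61 for C5-C1. C5-N7 has made 79% of its change in bond order, and C5-C1 has made 40% of its change in bond order. On average the two forming and breaking bonds stand at 59% of their change in bond order. The blind forecast that the transition state would be late does not hold: the transition state is central.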